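The forecaster in this case worked from a limited brief: the structures, the bonds that change, the level, the medium and the question put to it. It had no number of the calculation, neither an energy nor a distance. This discussion starts from the same drawing, and the step under review is `COC(=O)[C:3]1=[CH:5][C@@H:8]2[O:6][C:4](=O)[C@H:1]1[CH:2]=[C:11]2C(C)=O>>COC(=O)[c:3]1[cH:5][cH:8][c:11](C(C)=O)[cH:2][cH:1]1.O=[C:4]=[O:6]`.

As drawn, from left to right, this step is a retro-Diels-Alder loss of carbon dioxide from the bicyclic adduct of a 2-pyrone and an alkyne.

The drawing can be read directly. The carbons C1, C2, C11, C8, C5 and C3 make up a six-membered ring. C1 and C8 are the two bridgeheads, and a two-atom bridge links them, with C4 bonded to C1 and O6 bonded to C8. C4 also carries a carbonyl oxygen outside the ring. The ring as drawn has two double bonds, one between C3 and C5 and one between C2 and C11. The ester group stands on C3 and the acetyl group on C11. Two bonds break, C1-C4 and C8-O6. The bridge leaves as carbon dioxide, and the six carbons remain as a benzene ring bearing both groups. The drawing settles the connectivity at each end of the step. It leaves open how high the barrier is, how long each breaking bond is at the transition state, and where on the path that state lies.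

The forecaster reasoned that the step would release a large amount of energy because an aromatic ring would form and a very stable small molecule would leave. The forecaster concluded that this driving force would make the transition state early. The forecaster judged the bond to oxygen to be the weaker of the two breaking bonds. It expected C8-O6 to be stretched somewhat further than C1-C4 at the transition state. The forecaster reasoned that the push toward the aromatic ring would keep the barrier below that of simple hydrocarbon cycloreversions. It expected the ester and acetyl groups to lower the barrier somewhat by stabilising the developing conjugated system. The forecaster concluded with one figure for the barrier and one length for each of the two bonds.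

The calculation can now be taken up, beginning with the energies. For all that comes next, the level is ωB97M-V/def2-TZVP//B3LYP-D3(BJ)/def2-SVP in the gas phase and the energies are given in electronic energy, unless something else is named; a barrier is counted from the minimum at the reactant end of the path. The saddle point has a single imaginary frequency of 599i cm-1. Along the path the bonds change in one stage. The climb comes out as a barrier of 18.9 kcal/mol in electronic energy above the minimum at the reactant end of the path at ωB97M-V/def2-TZVP//B3LYP-D3(BJ)/def2-SVP in the gas phase. The blind forecast of 27.0 kcal/mol for the barrier in electronic energy above the minimum at the reactant end of the path at ωB97M-V/def2-TZVP//B3LYP-D3(BJ)/def2-SVP in the gas phase was 8.1 kcal/mol too high. The step as a whole carries a -49.2 kcal/mol reaction energy in electronic energy between the minima at the two ends of the path at ωB97M-V/def2-TZVP//B3LYP-D3(BJ)/def2-SVP in the gas phase.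

The geometry comes next, one breaking bond at a time. The optimised structures have C1-C4 at 1.55 Å at the reactant end of the path and C1-C4 at 1.77 Å at the transition state. The forecast of 2.10 Å for C1-C4 was 0.33 Å too long. For the bond to oxygen, the same two points give C8-O6 at 1.46 Å at the reactant end of the path and C8-O6 at 1.90 Å at the transition state. The forecast of 2.20 Å for C8-O6 was 0.30 Å too long.

Lengths alone leave open how far the electronic change has gone along the path, and bond orders address that question. By bond order is meant the Wiberg bond order in the IAO basis, by charge the IAO charge, at B3LYP-D3(BJ)/def2-SVP. The saddle point has C1-C4 with a bond order of 0.62 at the transition state and C8-O6 with a bond order of 0.47. Within the departing bridge it shows O6-C4 with a bond order of 1.40. In the ring, the two bonds drawn double show C3-C5 with a bond order of 1.65 and C2-C11 with a bond order of 1.60. Around the bridgehead C1 the ring has C1-C3 with a bond order of 1.08 and C1-C2 with a bond order of 1.14. Around the bridgehead C8 it has C5-C8 with a bond order of 1.16 and C8-C11 with a bond order of 1.15.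

The same bond orders can be expressed as progress along each bond's own change. C1-C4 stands at 30% of its change in bond order, and C8-O6 stands at 48% of its change in bond order. At the transition state, C8-O6 is further along than C1-C4. C1-C4 makes up 47% of the stretching of the two breaking bonds in the imaginary mode, and C8-O6 makes up 53% of the stretching of the two breaking bonds in the imaginary mode. The two breaking bonds have made 39% of their change in bond order on average at the transition state. The blind forecast that the transition state would be early holds: this is an early transition state.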